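The nitrone `C/[CH:5]=[N+:3](/C)[O-:2]` carries a methyl group on C5 and a second methyl group on N3, and C5 also holds one hydrogen. N3 bears the formal positive charge, and O2, bonded to N3, bears the formal negative charge. The imine `C/[CH:4]=[N:7]/C` carries a methyl group on C4 and another on N7, and C4 also holds one hydrogen. Each of the carbons C5 and C4 has one methyl group on it, and each of the nitrogens N3 and N7 has one too. Written out in full, the step is `C/[CH:5]=[N+:3](/C)[O-:2].C/[CH:4]=[N:7]/C>>C[C@@H:5]1[N:3](C)[O:2][N:7](C)[C@@H:4]1C`. The step drawn here, read from left to right, is a 1,3-dipolar cycloaddition of a nitrone to an imine. This way round is computed here as a rival to the other one; whether partners of these two kinds take it in an experiment is not said here.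

Reading across the arrow, C5 ends up bonded to C4, and O2 ends up bonded to N7. So C5-C4 forms and O2-N7 forms: two new bonds. C5-N3 drops to a single bond, and C4-N7 drops to a single bond. O2 stays on N3, and each methyl group stays on its atom. Both formal charges are gone in the drawn product `C[C@@H]1[C@H](C)N(C)ON1C`. The ring drawn in that product has five atoms.

From the two partners to this ring, the path is followed through two of its points and its transition state. For all that comes now, the level is B3LYP-D3(BJ)/def2-SVP in the gas phase and the energies are given in electronic energy, unless something else is named; a barrier is counted from the complex of the two partners. Throughout, bond orders are Wiberg bond orders in the IAO basis. The path runs in one stage.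

The atoms to watch are C5 and C4 on the one side, O2 and N7 on the other. How long are C5-C4 and O2-N7 at the first point to look at? 27% into the stretch of the path in which the bonds change, the electronic energy at B3LYP-D3(BJ)/def2-SVP in the gas phase stands at 25.0 kcal/mol above the complex of the two partners; C5-C4 is 2.25 Å long (bond order 0.20), O2-N7 is 2.39 Å long (0.13).

How high is the transition state? The calculation gives a 32.9 kcal/mol barrier in electronic energy above the complex of the two partners at B3LYP-D3(BJ)/def2-SVP in the gas phase. Right beside it stands a 37.1 kcal/mol barrier in electronic energy above the complex of the two partners at ωB97M-V/def2-TZVP//B3LYP-D3(BJ)/def2-SVP in the gas phase.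

Where does the transition state lie? The transition state lies at 50% of the stretch of the path in which the bonds change.

How far have the two forming bonds come at the transition state? The two forming bonds have made 48% of their change in bond order at the transition state, on average: by that measure (under 40% early, over 60% late) it is central; where it lies on the way, in per cent of the stretch, is another measure.

C5 and C4 are bonded in the drawn product, and so are O2 and N7. How long are C5-C4 and O2-N7 at the next point to look at? 97% into the stretch of the path in which the bonds change, the electronic energy at B3LYP-D3(BJ)/def2-SVP in the gas phase stands at 19.5 kcal/mol above the complex of the two partners; C5-C4 is 1.57 Å long (bond order 0.93), O2-N7 is 1.65 Å long (0.80). At 97% of that stretch the path is not yet at its end: the energy there lies 4.2 kcal/mol above the minimum at the product end of the path. The calculation finds a reaction energy in electronic energy between the minima at the two ends of the path at B3LYP-D3(BJ)/def2-SVP in the gas phase that comes to 15.3 kcal/mol.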